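Start with what sits around the reacting atoms in `CC/[CH:6]=[N+:9](/C)[O-:8].C[C:3](C)=[CH:7]C(F)F>>CC[C@@H:6]1[N:9](C)[O:8][C:3](C)(C)[C@H:7]1C(F)F`. C6 carries an ethyl group and a hydrogen, and it is double-bonded to N9, which holds a methyl group and O8. N9 carries the formal plus charge and O8 the formal minus charge. On the other partner, C3 carries two methyl groups and is double-bonded to C7, which holds a hydrogen and the difluoromethyl group.

The step drawn here, read from left to right, is a 1,3-dipolar cycloaddition of a nitrone to an alkene.

The drawing settles the bookkeeping. C6-C7 forms and O8-C3 forms. C6-N9 drops to a single bond, and C7-C3 drops to a single bond. The product `CC[C@H]1[C@H](C(F)F)C(C)(C)ON1C` has a five-membered ring.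

From the structures one would expect two opposing pulls on the barrier. The forecaster reasoned that the two methyl groups on C3 would push it up a little. It reasoned that the difluoromethyl group would pull it down. For the energy released, the forecaster thought that three adjacent substituted ring carbons in the product would temper it. It concluded that two new bonds would still leave the step clearly downhill.

Now the climb itself. The setting, unless another is named: electronic energy, ωB97M-V/def2-TZVP//B3LYP-D3(BJ)/def2-SVP, the gas phase, with a barrier measured from the separated molecules. On that footing the step needs a barrier of 11.5 kcal/mol at ωB97M-V/def2-TZVP//B3LYP-D3(BJ)/def2-SVP in the gas phase, in electronic energy, above the separated molecules. The blind forecast of 17.0 kcal/mol for the barrier in electronic energy above the separated molecules at ωB97M-V/def2-TZVP//B3LYP-D3(BJ)/def2-SVP in the gas phase came out 5.5 kcal/mol too high.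

The next practical question is where the count starts. The two partners also settle into a complex at the reactant end of the path, a minimum of its own. From there the climb comes out as a barrier of 19.6 kcal/mol at ωB97M-V/def2-TZVP//B3LYP-D3(BJ)/def2-SVP in the gas phase, in electronic energy, above the complex of the two partners.

The method that produced the structures has its own gap between those two starting points. Counted from the complex of the two partners the barrier in electronic energy at B3LYP-D3(BJ)/def2-SVP in the gas phase is 11.5 kcal/mol higher than counted from the separated molecules. One caution: in a basis of this size each partner borrows the other's basis functions once the two are close, which lowers the complex and the transition state by a few kcal/mol against the separated molecules (basis-set superposition).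

Now keep the structures and change only the method. One set of structures, the saddle point and the minima on both sides as optimised at B3LYP-D3(BJ)/def2-SVP, gives a barrier in electronic energy above the separated molecules in the gas phase of 4.9 kcal/mol at B3LYP-D3(BJ)/def2-SVP, 6.5 kcal/mol at M06-2X/6-31G(d), 4.2 kcal/mol at PBE0-D3(BJ)/def2-SVP, 11.4 kcal/mol at ωB97X-D/6-311+G(d,p) and 11.5 kcal/mol at ωB97M-V/def2-TZVP.

Take each method in turn against the one that made the geometries. From B3LYP-D3(BJ)/def2-SVP to M06-2X/6-31G(d)//B3LYP-D3(BJ)/def2-SVP the barrier, counted from the separated molecules, rises by 1.6 kcal/mol; both barriers are in electronic energy in the gas phase. Next, from B3LYP-D3(BJ)/def2-SVP to PBE0-D3(BJ)/def2-SVP//B3LYP-D3(BJ)/def2-SVP the barrier, counted from the separated molecules, moves by 0.7 kcal/mol: the two values count as about the same; both barriers are in electronic energy in the gas phase. Last, from B3LYP-D3(BJ)/def2-SVP to ωB97X-D/6-311+G(d,p)//B3LYP-D3(BJ)/def2-SVP the barrier, counted from the separated molecules, rises by 6.5 kcal/mol; both barriers are in electronic energy in the gas phase.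

That leaves the far end of the step, the ring itself. The calculation has a reaction energy of -34.4 kcal/mol at ωB97M-V/def2-TZVP//B3LYP-D3(BJ)/def2-SVP in the gas phase, in electronic energy, between the separate, relaxed molecules of the two sides. The blind forecast of -25.0 kcal/mol for the reaction energy in electronic energy between the separate, relaxed molecules of the two sides at ωB97M-V/def2-TZVP//B3LYP-D3(BJ)/def2-SVP in the gas phase came out 9.4 kcal/mol too high. The path shows a reaction energy of -25.5 kcal/mol at ωB97M-V/def2-TZVP//B3LYP-D3(BJ)/def2-SVP in the gas phase, in electronic energy, between the minima at the two ends of the path. The same structures yield a reaction energy of -19.2 kcal/mol at B3LYP-D3(BJ)/def2-SVP in the gas phase, in electronic energy, between the minima at the two ends of the path.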